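Which bonds have to be made and which broken across `CO[B:1](OC)[CH2:8]/[CH:5]=[CH:9]/Cl.FC(F)C[CH:2]=[O:3]>>CO[B:1](OC)[O:3][C@H:2](CC(F)F)[C@@H:9](Cl)[CH:5]=[CH2:8]`?

As drawn, from left to right, this step is an allylboration of an aldehyde.

C9-C2 and B1-O3 are the two bonds that form, and C8-B1 is the one bond that breaks. Both molecules on the left are drawn neutral, and neither holds a ring.

What does the boron compound bring to these bonds? B1 carries two methoxy groups and the methylene carbon C8. C8 is bonded to C5, and C5 is joined by a double bond, drawn trans, to C9. C9 carries one hydrogen and the chlorine. The carbon that has to bond to the aldehyde is thus the chlorine-bearing end of the chain, and boron stands at the opposite end.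

What does the aldehyde bring? C2 is double-bonded to O3 and carries one hydrogen and a side chain of two carbons: a methylene group, then a carbon with one hydrogen and two fluorines. The side chain and the methoxy groups take no part in the bonds that change.

What becomes of the remaining bonds among the reacting atoms? C5-C8 rises to a double bond, C9-C5 drops to a single bond, and O3-C2 drops to a single bond.

What shape do the reacting atoms take on the way? At the saddle point of the calculation, B1, O3, C2, C9, C5 and C8 form a ring of six atoms, a chair.

What is new in the product? B1 now bears three oxygens, C8 is the methylene end of a vinyl group, and C2 and C9 are drawn as adjacent stereocentres, with the chlorine on C9 and the oxygen on C2.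

On geometries from B3LYP-D3(BJ)/def2-SVP throughout: electronic energies in the gas phase, with barriers from the complex of the two partners. Counted from the separated molecules this step's barrier at B3LYP-D3(BJ)/def2-SVP is negative, -1.2 kcal/mol: the two first bind to a complex 10.8 kcal/mol below them, and the saddle point still lies below where they started; so the barriers here count from that complex. One caution: in a basis of this size each partner borrows the other's basis functions once the two are close, which lowers the complex and the transition state by a few kcal/mol against the separated molecules (basis-set superposition).

At B3LYP-D3(BJ)/def2-SVP this step's barrier is 9.6 kcal/mol, at ωB97M-V/def2-TZVP 12.5 kcal/mol: a move by +2.9 kcal/mol. The 112 steps of its class computed alike show +3.5 kcal/mol in the median for that change, eight of ten between +2.6 kcal/mol and +4.8 kcal/mol: this step lies inside that span. Add the class's median to a barrier at B3LYP-D3(BJ)/def2-SVP: in eight of ten or more of these steps the sum lay within 1.3 kcal/mol of the barrier at ωB97M-V/def2-TZVP; on a next step of the class allow for as much. For this step too the sum came within the allowance: 13.1 kcal/mol, 0.6 kcal/mol from its barrier at ωB97M-V/def2-TZVP; without the median added the miss is 2.9 kcal/mol; this step is one of the 112 steps counted.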